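`FC(F)(F)C[C:8]1([Cl:2])[N:1]=[N:6]1>>FC(F)(F)C[C:8][Cl:2].[N:1]#[N:6]`

`COC(=O)OC[C:8]1([Cl:2])[N:1]=[N:6]1>>COC(=O)OC[C:8][Cl:2].[N:1]#[N:6]`

The two reactions shown share their class: either one, taken from left to right as drawn, is a loss of dinitrogen from a diazirine to a carbene.

The single change between the two structures is one group: the trifluoromethyl member carries a trifluoromethyl group where the methoxycarbonyloxy member carries a methoxycarbonyloxy group. On the left-hand side of each reaction stands one molecule, a three-membered ring of C8, N1 and N6 with a double bond between N1 and N6; C8 bears Cl2 and a methylene carbon. On the right-hand side stand two molecules: dinitrogen, built from N1 and N6, and a carbene in which C8, now outside any ring, bears Cl2 and the methylene carbon. In both reactions C8-N1 and C8-N6 break, so the ring is gone and C8 has two bonds in place of four. N1-N6 rises to a triple bond, which the right-hand side has and the left-hand side has not. On both sides of each reaction the changed group is attached to the methylene carbon, and that carbon is bonded to C8: one atom lies between the group and C8. The trifluoromethyl group is joined to the methylene carbon through its own carbon, the methoxycarbonyloxy group through an oxygen.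

Both reaction energies are defined alike: the difference between the separate, relaxed molecules of the two sides, with the left-hand side subtracted; two reaction energies within 1.0 kcal/mol of each other are too close to call; otherwise the more negative one is named as the lower; gas phase and electronic energy are common to the four reaction energies; structures are not part of the comparison: reactants and products are those optimised at B3LYP-D3(BJ)/def2-SVP for both levels.

At B3LYP-D3(BJ)/def2-SVP the trifluoromethyl member shows a reaction energy of 15.6 kcal/mol, the methoxycarbonyloxy member one of 11.4 kcal/mol: the methoxycarbonyloxy member is lower in reaction energy by 4.2 kcal/mol.

For the reaction energy at ωB97M-V/def2-TZVP the calculation returns 9.2 kcal/mol for the trifluoromethyl member and 5.4 kcal/mol for the methoxycarbonyloxy member; the difference comes to 3.8 kcal/mol, and the lower value belongs to the methoxycarbonyloxy member.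

The difference, the methoxycarbonyloxy member's reaction energy less the trifluoromethyl member's, is itself a reaction energy: that of a formal exchange, the methoxycarbonyloxy member's reaction run forwards and the trifluoromethyl member's run backwards.

The trifluoromethyl member's reaction energy shifts by -6.4 kcal/mol between B3LYP-D3(BJ)/def2-SVP and ωB97M-V/def2-TZVP; the methoxycarbonyloxy member's shifts by -6.0 kcal/mol; the difference between the two changes by 0.4 kcal/mol, from -4.2 kcal/mol to -3.8 kcal/mol.

For this class the count runs over 102 pairs, which draw on 78 reactions: this change of level shifts a reaction energy by 6.2 kcal/mol and the difference within a pair by 0.4 kcal/mol, median sizes; in eight pairs out of ten the difference changes by at most 0.9 kcal/mol; for the 64 pairs that can be ranked at B3LYP-D3(BJ)/def2-SVP, the ranking at ωB97M-V/def2-TZVP is the same in 55, reversed in none and too close to call in 9; the pairs counted for the class include this pair.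

On a further pair from this class, no correction is applied: the difference at B3LYP-D3(BJ)/def2-SVP is taken over at ωB97M-V/def2-TZVP, and eight times out of ten that misses by 0.9 kcal/mol or less; the lower member stays the lower in 55 of 64 pairs that can be ranked; one reaction energy alone shifts by 6.2 kcal/mol in the median, at least double the 0.4 kcal/mol of a difference; agreement between the two settings is counted; the accuracy of either level is a separate matter.

This pair's own difference changes by 0.4 kcal/mol between the two settings, within the rule's 0.9 kcal/mol; and the methoxycarbonyloxy member keeps the lower reaction energy from B3LYP-D3(BJ)/def2-SVP to ωB97M-V/def2-TZVP.

How often such an estimate holds was counted on some computed cases of the class; for further cases it may hold less often.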